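`[Pd+:6]([c:3]1c2c(n(C[C@@]34c5c([C@@H](O3)[C@@H](O)C4)cccc5)cn2)ncn1)(<-[P:5](c1ccccc1)(C)C)<-[OH:4][B-:1](O)(O)[c:2]1sccc1`

Three things keep their connections on both sides of this step: the purine-type aryl on palladium through C3, the phosphine through P5, and O4, which holds on to both Pd6 and B1. The far end of the aryl, a methylene leading to a bridged oxygen ring with a free hydroxyl and a fused benzene ring, just comes along for the ride.

`[Pd+:6]([c:3]1c2c(n(C[C@@]34c5c([C@@H](O3)[C@@H](O)C4)cccc5)cn2)ncn1)(<-[P:5](c1ccccc1)(C)C)<-[OH:4][B-:1](O)(O)[c:2]1sccc1>>[Pd:6]([c:2]1sccc1)(<-[OH:4][B:1](O)O)(<-[P:5](C)(c1ccccc1)C)[c:3]1ncnc2n(C[C@@]34O[C@H](c5c4cccc5)[C@H](C3)O)cnc21`

Both energies and geometries were taken from OrbMol v2, a neural network potential. Reading the start, Pd6 carries C3, P5 and O4, while B1 carries O4, two hydroxyl groups and a thiophene ring. The drawing shows a transmetalation from a bound boronate. At the start C2 is bound to B1 and already reaches the fourth site on Pd6. P5 belongs to dimethylphenylphosphine. C2 leaves B1 for Pd6. In the end form, B1 keeps only its three oxygens, with O4 as the link to Pd6. This is one step of the cycle, from a complex treated as already formed.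

The forecaster read the start as a neutral zwitterion, a cationic palladium paired with an anionic four-coordinate boron, and took the bond from C2 to B1 as already electron-rich and polarised toward carbon. Since the thiophene carbon C2 already touched the electrophilic Pd6, it judged that much of the cost of approach had been paid. It pictured the step as C2 moving from bridging to fully bound while B1 relaxed toward planar and the four-membered ring through Pd6, O4, B1 and C2 opened. It settled on a small barrier, kept from vanishing by the strain of placing C2 opposite the strongly donating phosphine. It called the step clearly downhill, with a strong palladium-carbon bond forming and the charge separation collapsing, which counted heavily in the gas phase. The weak hold on O4 opposite C3 and the lost strength of the boronate oxygen were taken to give back part of that gain. For such an exothermic, low-barrier step, it placed the saddle early to middling, with the forming bond already near its final length and the breaking bond stretched only part of the way.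

Now for the calculation. The potential was trained to match ωB97M-V/def2-TZVPD. Energies come first. Energies are gas-phase electronic energy, measured from the starting form. The profile opens with a climb of 10.9 kcal/mol to the saddle point. The path started from one starting conformer. The guess for the barrier, 8.0 kcal/mol, came out 2.9 kcal/mol too low. The end lies 6.4 kcal/mol below the start, which leaves a return barrier of 17.3 kcal/mol. On end minus start the forecaster said -20.0 kcal/mol, which is 13.6 kcal/mol too low.

Next come the two bonds that actually move. Pd6-C2 is 2.12 Å at the transition state, against 2.35 Å in the form it leaves and 2.04 Å in the form it reaches. The guess for the forming bond at the transition state, 2.20 Å, turned out 0.08 Å too long. C2-B1 goes from 1.66 Å in the form it leaves to 2.06 Å at the saddle point. The guess for the breaking bond at the transition state, 1.90 Å, was 0.16 Å too short.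

Now look at how the metal is arranged. At the transition state the four atoms on Pd6 pair off, C2 across from P5 and O4 across from C3. The angle P5-Pd6-C2 passes from 178° in the transition state to 174° in the form it reaches. Boron gets its own check in these notes. The sum of the three oxygen-boron-oxygen angles at B1 reads 346° at the transition state, against 330° in the form it leaves and 360° in the form it reaches. At the transition state B1-O4 measures 1.47 Å; it is 1.55 Å in the form it leaves and 1.40 Å in the form it reaches. The last two entries are the links on palladium that stay in place. At the saddle point Pd6-P5 stands at 2.29 Å; it is 2.23 Å in the form it leaves and 2.34 Å in the form it reaches. Pd6-C3 stays at 1.96 Å throughout.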